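Start with what sits at the reacting atoms, as the drawing has it: `C[S@:8](=[O:9])[CH2:1][CH2:3]c1cccc(F)c1>>C[S:8][OH:9].Fc1cccc([CH:3]=[CH2:1])c1`. On the left stands one molecule, `C[S@:8](=[O:9])[CH2:1][CH2:3]c1cccc(F)c1`. Its sulfur, S8, carries a methyl group, the doubly bonded oxygen O9 and the methylene carbon C1, and the drawing fixes the configuration at S8. C1 bears two hydrogens, with S8 on one side and C3 on the other. C3 is also a methylene carbon: it bears H3, a second hydrogen and a phenyl ring. That ring holds a single fluorine, meta to the chain, so the fluorine stands on none of the reacting atoms. The carbon chain between sulfur and ring is two atoms long and has no branch. No formal charge is drawn anywhere.

The step drawn here, read from left to right, is a sulfoxide syn elimination.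

On the right stand two molecules. One is `C[S:8][OH:9]`, a small sulfenic acid in which the methyl group is still on S8 and O9 now carries the former H3. The other is `[CH2:1]=[CH:3]c1cccc(F)c1`, a styrene with the same fluorinated phenyl ring on C3, and with C1 now a terminal methylene end.

Now take the changes at these atoms one by one. H3-C3 breaks, and the hydrogen leaves the benzylic carbon. H3-O9 forms, so the same hydrogen ends up on the oxygen of the sulfoxide group. C1-S8 breaks, and that cut separates the sulfur fragment from the carbon fragment. C3-C1 rises to a double bond, the alkene of the styrene, and S8-O9 drops to a single bond. All five changes belong to the same step. The sulfur keeps its methyl group and its oxygen, and the fluorinated ring stays on C3 from one side of the drawing to the other. The three bonds to watch on the way are H3-O9, H3-C3 and C1-S8, the ones that form or break outright.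

Counted from the minimum at the reactant end of the path, the energies are electronic, at B3LYP-D3(BJ)/def2-SVP in the gas phase; how far a bond has come is measured by the share made of its change in Wiberg bond order from end to end of the path. This step's barrier is 21.6 kcal/mol and its reaction energy +0.8 kcal/mol. The saddle point in numbers: H3-O9 1.26 Å (bond order 0.43), H3-C3 1.36 Å (bond order 0.44) and C1-S8 2.32 Å (bond order 0.48). On the mean the three forming and breaking bonds have come 49% of their way at the saddle point; the 34 steps of its class computed alike show a median of 50%, eight of ten between 49% and 52%: this step lies at the lower edge of that span, within a point of its end. Cut in two at their median reaction energy, +1.1 kcal/mol, these steps stand so: the half with the lower reaction energies has its saddle points at a median of 50%, the other half at 51%: within a point of each other: in this class the two halves do not part; this step is of the half with the lower reaction energies. Taken class by class, 116 classes computed alike: the classes' saddle points lie at a median of 27% in the third with the most downhill median reaction energies (-107.7 kcal/mol to -31.9 kcal/mol), 40% in the middle third, 51% in the third at the uphill end (-6.0 kcal/mol to +37.8 kcal/mol); this step's class, at +1.1 kcal/mol, belongs to the last third; for related steps textbooks know this direction, the more downhill the earlier the saddle point, as the Hammond postulate. On a next step of this step's class allow for 2 points to either side of the class's median: eight of ten or more of its steps lie within that. A basis as small as def2-SVP describes oxidised sulfur poorly. With the geometries unchanged, a better level, ωB97M-V/def2-TZVP, gives this step a barrier of 32.3 kcal/mol and a reaction energy of +10.6 kcal/mol. At ωB97M-V/def2-TZVP the median reaction energy for this step's class would be about +10 kcal/mol in place of +1.1 kcal/mol.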